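Start with the drawn reaction and the groups on its reacting atoms: `[H]/[N:3]=[C:1](/N)N(C)C[CH:2]([NH2:5])[CH3:7]>>[H]/[N:5]=[CH:2]/CN(C)[C:1](N)([NH2:3])[CH3:7]`. In this step a carbon-carbon bond forms, a hydrogen-nitrogen bond forms, a carbon-carbon bond breaks, a hydrogen-nitrogen bond breaks, a carbon-nitrogen single bond becomes a double bond and a carbon-nitrogen double bond becomes a single bond; the steps of its class, steps that start from one molecule, taken from two public data sets and computed anew, all share this pattern of bonds between the same elements. Of a structure only the changing bonds, and which of them have an atom in common, decide on membership; 10 non-hydrogen atoms is the largest member's size. Now look closely at the reactant. What do you see at C1? Three nitrogens: N3, double-bonded and carrying one hydrogen; an amino group; and a tertiary nitrogen that also bears a methyl group and a methylene group. And what does C2 carry? One hydrogen, the amino nitrogen N5 with H5 as one of its two hydrogens, the methyl carbon C7, and that same methylene group, which links C2 to the tertiary nitrogen on C1. Which bonds change? C2-C7 breaks and C7-C1 forms. N5-H5 breaks and N3-H5 forms. C2-N5 rises to a double bond, and C1-N3 drops to a single bond. At the saddle point the reacting atoms C1, N3, H5, N5, C2 and C7 form a ring of six atoms. What is new in the product? C1 now bears the methyl group C7 and N3 has become an amino group, while C2 and N5 share a double bond and each keeps one hydrogen. B3LYP-D3(BJ)/def2-SVP, gas phase, for energies, geometries and harmonic frequencies alike; in this class one molecule passes through the saddle point, and both barriers count from the minimum at the reactant end of the path. At absolute zero the vibrations still hold energy, the zero-point energy; its change up to the saddle point corrects the electronic barrier. -3.3 kcal/mol: that is the correction of this step, whose barrier is 80.1 kcal/mol in electronic energy and 76.8 kcal/mol with zero-point energy. 39 steps counted for the class: a median correction of -3.5 kcal/mol, four in five between -4.8 kcal/mol and -2.6 kcal/mol; this step's correction lies inside that range. With 3.5 kcal/mol taken off, the electronic barrier met the barrier with zero-point energy within 1.3 kcal/mol in at least four of five counted steps; the same serves for a further step of the class. The rule's answer for this step is 76.6 kcal/mol, the calculated barrier 76.8 kcal/mol; they part by 0.2 kcal/mol: inside the margin.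

How often such an estimate holds was counted on some computed cases of the class; for further cases it may hold less often.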